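We have two small molecules on the board, and we begin with what sits on their reacting atoms. The dipole `[CH2:7]=[NH+:9][CH2-:5]` carries no substituent on carbon: C5 and C7 are methylene ends with two hydrogens each, and N9 between them has one hydrogen. As drawn, the formal positive charge stands on N9 and the formal negative charge on C5. The alkene `C[C:8](C(F)F)=[CH2:3]` has a methylene end at C3, while C8 carries a methyl group and a difluoromethyl group. Every substituent we have to think about stands on C8.

Now we write the reaction as a whole: `[CH2:7]=[NH+:9][CH2-:5].C[C:8](C(F)F)=[CH2:3]>>C[C@:8]1(C(F)F)[CH2:5][NH:9][CH2:7][CH2:3]1`. Two bonds form, C7-C3 and C5-C8. C7-N9 drops to a single bond, and C3-C8 drops to a single bond. The product `C[C@@:8]1(C(F)F)[CH2:3][CH2:7][NH:9][CH2:5]1` is a ring of five atoms. C8 keeps its methyl and difluoromethyl groups, and N9 keeps its one hydrogen.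

Where is the fork, then? Both paths make these same bonds and lead to this same product. What tells them apart is a name, exo on one path and endo on the other, and on each the reacting atoms form a ring of five atoms at the transition state.

What would one expect from the structures alone? The forecaster reasoned that the difluoromethyl group would act mainly through its size and its polarised bonds. The forecaster argued that a weak contact between that group and the hydrogen on N9 might help one path. The size of the group should help the other path. The forecaster reasoned that these two effects would pull in opposite directions, and it judged that both would be small. The forecaster expected that the two barriers would come out about the same.

Now for the energies: here the level is ωB97M-V/def2-TZVP//B3LYP-D3(BJ)/def2-SVP in the gas phase, energies are told in electronic energy and a barrier is measured from the separated molecules, save where something else is named. On the two barriers, the blind forecast that the two barriers would come out about the same does not hold: the barrier in electronic energy above the separated molecules at ωB97M-V/def2-TZVP//B3LYP-D3(BJ)/def2-SVP in the gas phase on the exo path, -2.1 kcal/mol, is lower than that on the endo path, -0.6 kcal/mol. The blind forecast of 0.6 kcal/mol for the gap between the two barriers in electronic energy above the separated molecules at ωB97M-V/def2-TZVP//B3LYP-D3(BJ)/def2-SVP in the gas phase came out 0.9 kcal/mol too small. Set side by side, the barrier in electronic energy above the separated molecules at ωB97M-V/def2-TZVP//B3LYP-D3(BJ)/def2-SVP in the gas phase of the endo path lies 1.5 kcal/mol above that of the exo path. The exo path is favoured over the endo path, of the paths computed.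

What do the two transition states look like? We take the forming bonds path by path, starting with exo. C7-C3 at the exo transition state, 2.53 Å, is shorter than C5-C8, 2.58 Å. Over on the endo path, C7-C3 at the endo transition state, 2.54 Å, and C5-C8, 2.56 Å, are about the same.

To say how far each bond has come we need a scale: bond orders are Wiberg bond orders in the IAO basis, at B3LYP-D3(BJ)/def2-SVP. On that scale, C7-C3 and C5-C8 are about equally far along at the exo transition state. We ask the same of the other path, and at the endo transition state, C7-C3 and C5-C8 are about equally far along. As for the place of the saddle point along the way, the transition state is early in both paths. Laying the two structures next to each other, we find that the two paths are about the same in the C7-C3 distance, the C5-C8 distance, the mean share of their change in bond order that the two forming bonds have made and the synchronicity, all at the transition state.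

Both paths end at the ring we drew, and the reaction energy in electronic energy between the separate, relaxed molecules of the two sides at ωB97M-V/def2-TZVP//B3LYP-D3(BJ)/def2-SVP in the gas phase on the exo path, -74.5 kcal/mol, and that on the endo path, -74.3 kcal/mol, are about the same. We take one last look at the same two transition states: the barrier in electronic energy above the separated molecules at B3LYP-D3(BJ)/def2-SVP in the gas phase on the endo path, -3.3 kcal/mol, is higher than that on the exo path, -4.8 kcal/mol. The calculated paths are named endo and exo by the alkene's methyl group. The more usual naming goes by its difluoromethyl group, and swaps the two words. So wherever the forecast reasons from that group, its exo is the path called endo in the results, and its endo the path called exo, and the verdicts on it should be read with that swap.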